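Start with what the drawing shows: `C[C:8]1=[CH:4][CH:13]=[C:2](c2cccnc2)[CH2:12][CH2:7]1.[CH:11]#[CH:9]>>C[c:8]1[cH:4][cH:13][c:2](-c2cccnc2)[cH:12][cH:7]1.[CH2:11]=[CH2:9]`. In the six-membered ring on the left, C8 carries a methyl group and C2 carries a pyridine ring, with two ring atoms between them on either side. C8 is double-bonded to C4 and C2 is double-bonded to C13, and C4 and C13 are joined to each other by a single bond. The other side of the ring is the saturated part: C12 and C7 each carry two hydrogens. C12 stands next to C2, the carbon with the pyridine ring, and C7 stands next to C8, the carbon with the methyl group. The hydrogens that move are H12 on C12 and H7 on C7, on neighbouring ring carbons. The other molecule is as bare as it gets: C11 and C9, joined by a triple bond, with one hydrogen on each.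

The step drawn here, read from left to right, is a transfer of two hydrogens from a cyclohexadiene to an alkyne, drawn as one step.

Read off the drawing, H12 goes from C12 to C11 and H7 goes from C7 to C9. Two bonds form, H12-C11 and H7-C9, and two break, H12-C12 and C7-H7. The ring on the right is a benzene ring that still holds the methyl group and the pyridine ring, and C11 and C9 are joined by a double bond in ethylene.

For the numbers that come next, unless something else is named, barriers are counted from the complex of the two partners and given in electronic energy, in the gas phase, at B3LYP-D3(BJ)/def2-SVP. Also, bond orders are Wiberg bond orders in the IAO basis and charges are IAO charges.

Keep an eye on H12 and H7, and on the four bonds around them: H12-C11, H7-C9, H12-C12 and C7-H7. Once 24% of the stretch of the path in which the bonds change lies behind, the electronic energy at B3LYP-D3(BJ)/def2-SVP in the gas phase has come to 18.6 kcal/mol above the complex of the two partners; H12-C11 measures 1.77 Å (bond order 0.09), H7-C9 measures 1.78 Å (0.09), H12-C12 measures 1.11 Å (0.84), C7-H7 measures 1.11 Å (0.84).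

Where does the transition state lie on this stretch? 50% of the stretch of the path in which the bonds change lies before the transition state.

How high is it? The calculation gives a barrier that comes to 26.6 kcal/mol above the complex of the two partners, in electronic energy at B3LYP-D3(BJ)/def2-SVP in the gas phase. Right beside it stands a barrier that comes to 36.3 kcal/mol above the complex of the two partners, in electronic energy at ωB97M-V/def2-TZVP//B3LYP-D3(BJ)/def2-SVP in the gas phase.

How far have the bond changes come at that transition state? Judged by how far the bond changes have come at the transition state, 35% on average (under 40% early, over 60% late), the transition state is early; the per cent of the stretch says where it lies on the way, which is another measure.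

Do the bonds at H12 and H7 change together or one after the other? Along the path C7-H7 and H12-C12 change together, and along the path H7-C9 and H12-C11 change together.

And which of the four stands furthest along at the transition state? At the transition state, H12-C11, H7-C9, H12-C12 and C7-H7 are about equally far along. The path has a single stage.

Now look at H12 and H7 once more, between C11 and C12 on the one hand and between C9 and C7 on the other. Once 96% of the stretch of the path in which the bonds change lies behind, the electronic energy at B3LYP-D3(BJ)/def2-SVP in the gas phase has come to 29.5 kcal/mol below the complex of the two partners; H12-C11 measures 1.08 Å (bond order 0.90), H7-C9 measures 1.09 Å (0.90), H12-C12 measures 1.83 Å (0.05), C7-H7 measures 1.84 Å (0.05).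

The path goes on beyond the point at 96% of that stretch: the energy there is still 22.7 kcal/mol above the minimum at the product end of the path. For the step as drawn, the calculation gives a reaction energy that comes to -52.2 kcal/mol between the minima at the two ends of the path, in electronic energy at B3LYP-D3(BJ)/def2-SVP in the gas phase.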